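`N#C[C:3]1=[C:11](C#N)[C@H:4]2[CH2:7][CH2:5][C@@H:2]1[CH:9]=[C:1]2c1ccco1`

I start from the bonds. C4-C7 and C2-C5 have to break in `N#C[C:3]1=[C:11](C#N)[C@H:4]2[CH2:7][CH2:5][C@@H:2]1[CH:9]=[C:1]2c1ccco1>>N#C[c:3]1[c:11](C#N)[cH:4][c:1](-c2ccco2)[cH:9][cH:2]1.[CH2:7]=[CH2:5]`. The drawing asks for no new link between atoms that stand apart. The step drawn here, read from left to right, is a retro-Diels-Alder loss of an alkene from a bicyclooctadiene to an arene.

I read the left side atom by atom. C4 and C2 are the bridgeheads. C4 carries C7, C11 and C1. C2 carries C5, C3 and C9. So three bridges join C4 and C2: C7 with C5, C11 with C3, and C1 with C9. C3 and C11 share a double bond, and each bears a cyano group. C9 and C1 share the other double bond. C1 bears the furan ring, and C9 bears one hydrogen.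

Now the right side. C7 and C5 leave as ethene, and C5-C7 rises to a double bond. I count the hydrogens as a check: C7 and C5 carry two each on both sides. The atoms C1, C9, C2, C3, C11 and C4 stay behind as the benzene ring of `N#C[c:3]1[cH:2][cH:9][c:1](-c2ccco2)[cH:4][c:11]1C#N`. The two cyano groups sit on the neighbouring ring atoms C3 and C11, and the furan ring sits on C1. C4 and C2 each give up a bond to the bridge and keep their hydrogen. I hold to that reading and move on.

The drawing can tell me nothing more. I need energies and bond orders for the rest. Energies are given in electronic energy at B3LYP-D3(BJ)/def2-SVP in the gas phase, unless something else is named, and a barrier is counted from the minimum at the reactant end of the path. By bond order is meant the Wiberg bond order in the IAO basis, by charge the IAO charge.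

I walk the path from the reactant end. My eyes stay on C4-C7 and C2-C5. At 3% of the stretch of the path in which the bonds change the electronic energy at B3LYP-D3(BJ)/def2-SVP in the gas phase is 7.6 kcal/mol above the minimum at the reactant end of the path, with C4-C7 at 1.66 Å (bond order 0.90), C2-C5 at 1.72 Å (0.88).

How high is the barrier? The calculation gives a barrier of 31.0 kcal/mol in electronic energy above the minimum at the reactant end of the path at B3LYP-D3(BJ)/def2-SVP in the gas phase. Beside it stands a barrier of 37.0 kcal/mol in electronic energy above the minimum at the reactant end of the path at ωB97M-V/def2-TZVP//B3LYP-D3(BJ)/def2-SVP in the gas phase.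

Where does the transition state lie? The transition state comes at 46% of the stretch of the path in which the bonds change.

How far have the two breaking bonds gone at the transition state? The two breaking bonds have made 52% of their change in bond order at the transition state, on average: by that measure (under 40% early, over 60% late) it is central; where it lies on the way, in per cent of the stretch, is another measure. Along the path the bonds change in one stage.

I look at C4-C7 and C2-C5 again. At 46% of the stretch of the path in which the bonds change the electronic energy at B3LYP-D3(BJ)/def2-SVP in the gas phase is 31.0 kcal/mol above the minimum at the reactant end of the path, with C4-C7 at 2.08 Å (bond order 0.48), C2-C5 at 2.15 Å (0.43).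

The point at 46% of that stretch is not the path's end: its energy stands 30.8 kcal/mol above the minimum at the product end of the path. The step has a 0.2 kcal/mol reaction energy in electronic energy between the minima at the two ends of the path at B3LYP-D3(BJ)/def2-SVP in the gas phase.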